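`C[Si](C)(C)[C-:1]([CH:3]=[CH2:9])[N+:8](C)=[CH2:7]>>C[Si](C)(C)[C:1]1=[CH:3][CH2:9][CH2:7][N:8]1C`

`COC(OC)[C-:1]([CH:3]=[CH2:9])[N+:8](C)=[CH2:7]>>COC(OC)[C:1]1=[CH:3][CH2:9][CH2:7][N:8]1C`

The two reactions drawn here belong to one class: read from left to right, each is a 1,5-electrocyclisation of a C-vinyl azomethine ylide.

The single change between the two structures is the group on C1: a trimethylsilyl group in the trimethylsilyl member, a dimethoxymethyl group in the dimethoxymethyl member. In both reactants C1 is the formally anionic carbon of the ylide and is bonded to N8 and C3 as well as to that group. N8 carries the formal positive charge and a methyl group, and it is double-bonded to the methylene carbon C7. C3 belongs to a vinyl group whose terminal methylene carbon is C9. The reacting chain thus runs C7, N8, C1, C3, C9, with a methylene carbon at each end. In both members the new bond C7-C9 forms and joins these two ends, and no bond breaks. In the same step N8-C7 drops to a single bond, C3-C9 drops to a single bond and C1-C3 rises to a double bond, and the formal charges on C1 and N8 disappear. The changed group stands on the middle atom of the chain: C1 takes part in no new bond, and it lies one atom away from each end of the new bond, with N8 between C1 and C7 and C3 between C1 and C9. The products are neutral cyclic enamines with a five-membered ring. Each ring consists of N8, C1, C3, C9 and C7, keeps the methyl group on N8 and carries the trimethylsilyl or the dimethoxymethyl group on the C1 end of its double bond.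

One set of geometries, from B3LYP-D3(BJ)/def2-SVP, serves both levels; every barrier below is an electronic energy in the gas phase; both members' barriers are counted from the reactant at its lowest located minimum; a gap is called only where it is larger than 1.0 kcal/mol.

At B3LYP-D3(BJ)/def2-SVP the calculation gives 9.2 kcal/mol for the trimethylsilyl member and 11.4 kcal/mol for the dimethoxymethyl member: the two lie 2.2 kcal/mol apart, and the trimethylsilyl member has the lower barrier.

At ωB97M-V/def2-TZVP, the trimethylsilyl member has a barrier of 8.5 kcal/mol and the dimethoxymethyl member one of 9.8 kcal/mol: the trimethylsilyl member has the lower barrier, by 1.3 kcal/mol.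

Set against B3LYP-D3(BJ)/def2-SVP, ωB97M-V/def2-TZVP moves the trimethylsilyl member's barrier by -0.7 kcal/mol and the dimethoxymethyl member's by -1.6 kcal/mol; taken as the dimethoxymethyl member's barrier less the trimethylsilyl member's, the gap is +2.2 kcal/mol at B3LYP-D3(BJ)/def2-SVP and +1.3 kcal/mol at ωB97M-V/def2-TZVP, a move of 0.9 kcal/mol.

Taking the counted pairs of the class together, 123 pairs of 79 reactions, by size, the median move is 0.8 kcal/mol for a barrier and 0.3 kcal/mol for a gap, and eight gaps of ten move by 1.1 kcal/mol or less; where the gap is called at B3LYP-D3(BJ)/def2-SVP, in 61 pairs, the order holds at ωB97M-V/def2-TZVP in 50, turns in none and is too close to call in 11; this pair is among those counted.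

Should a further pair of this class come up, the gap at B3LYP-D3(BJ)/def2-SVP stands for the gap at ωB97M-V/def2-TZVP, give or take 1.1 kcal/mol in eight cases of ten; against a gap's 0.3 kcal/mol, a barrier's own median move is 0.8 kcal/mol: twice as much or more; how true either level is lies outside these numbers.

Worked on this pair: a move of 0.9 kcal/mol, within the allowance of 1.1 kcal/mol; and the order stands: the lower barrier is the trimethylsilyl member's at B3LYP-D3(BJ)/def2-SVP and at ωB97M-V/def2-TZVP.

How often such an estimate holds was counted on some computed cases of the class; for further cases it may hold less often.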